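Start with the ring of atoms in which the bonds change, and read it off the reaction as drawn: `CC[N+:5](=[CH2:6])[O-:2].C/[CH:7]=[CH:4]/[N+](=O)[O-]>>CC[N:5]1[CH2:6][C@H:4]([N+](=O)[O-])[C@@H:7](C)[O:2]1`. As drawn, from left to right, this step is a 1,3-dipolar cycloaddition of a nitrone to an alkene. Which atoms make up that ring? At the saddle point the reacting atoms form a ring of five atoms, C6, N5, O2, C7 and C4, and the shape is exo, with the nitro group as reference group. Now look at the two partners. In `[CH2:6]=[N+:5]([O-:2])CC`, C6 is double-bonded to N5, which carries the ethyl group and a positive formal charge, while O2 on N5 carries the negative one. In `C/[CH:7]=[CH:4]/[N+](=O)[O-]`, C4 bears the nitro group and C7 the methyl group. Which bonds must form? C6-C4 forms at one end of the ring and O2-C7 at the other. C6-N5 drops to a single bond, and C4-C7 drops to a single bond too.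

The saddle point and the minima on both sides were optimised at B3LYP-D3(BJ)/def2-SVP. Every other level you meet here is a single point on those geometries. What do you want to know? How high is the barrier, what is the reaction energy, and how far does each level shift the barrier?

Now to the energies: unless something else is named, barriers are counted from the separated molecules and given in electronic energy, in the gas phase, at B3LYP-D3(BJ)/def2-SVP. How high is the pass, then? The calculation gives a 2.9 kcal/mol barrier at B3LYP-D3(BJ)/def2-SVP in the gas phase, in electronic energy, above the separated molecules. For the step as a whole you have a -29.9 kcal/mol reaction energy at B3LYP-D3(BJ)/def2-SVP in the gas phase, in electronic energy, between the separate, relaxed molecules of the two sides.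

Keep the geometries and change the basis set. What does B3LYP-D3(BJ)/6-31G(d) give you? You get a 2.4 kcal/mol barrier at B3LYP-D3(BJ)/6-31G(d)//B3LYP-D3(BJ)/def2-SVP in the gas phase, in electronic energy, above the separated molecules. Beside it stands a -31.3 kcal/mol reaction energy at B3LYP-D3(BJ)/6-31G(d)//B3LYP-D3(BJ)/def2-SVP in the gas phase, in electronic energy, between the separate, relaxed molecules of the two sides. From B3LYP-D3(BJ)/def2-SVP to B3LYP-D3(BJ)/6-31G(d)//B3LYP-D3(BJ)/def2-SVP the barrier, counted from the separated molecules, moves by 0.5 kcal/mol: the two values count as about the same; both barriers are in electronic energy in the gas phase.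

Next in line is B3LYP-D3(BJ)/def2-TZVP. Here you read an 8.2 kcal/mol barrier at B3LYP-D3(BJ)/def2-TZVP//B3LYP-D3(BJ)/def2-SVP in the gas phase, in electronic energy, above the separated molecules. The step as a whole comes with a -22.4 kcal/mol reaction energy at B3LYP-D3(BJ)/def2-TZVP//B3LYP-D3(BJ)/def2-SVP in the gas phase, in electronic energy, between the separate, relaxed molecules of the two sides. From B3LYP-D3(BJ)/def2-SVP to B3LYP-D3(BJ)/def2-TZVP//B3LYP-D3(BJ)/def2-SVP the barrier, counted from the separated molecules, rises by 5.3 kcal/mol; both barriers are in electronic energy in the gas phase.

Two levels remain, M06-2X/6-31G(d) and M06-2X/6-311+G(d,p), and you take them in that order. The first of them yields a 2.8 kcal/mol barrier at M06-2X/6-31G(d)//B3LYP-D3(BJ)/def2-SVP in the gas phase, in electronic energy, above the separated molecules. With it goes a -39.6 kcal/mol reaction energy at M06-2X/6-31G(d)//B3LYP-D3(BJ)/def2-SVP in the gas phase, in electronic energy, between the separate, relaxed molecules of the two sides. From B3LYP-D3(BJ)/def2-SVP to M06-2X/6-31G(d)//B3LYP-D3(BJ)/def2-SVP the barrier, counted from the separated molecules, moves by 0.1 kcal/mol: the two values count as about the same; both barriers are in electronic energy in the gas phase. And the last one? It yields a 5.8 kcal/mol barrier at M06-2X/6-311+G(d,p)//B3LYP-D3(BJ)/def2-SVP in the gas phase, in electronic energy, above the separated molecules. Its figure for the step as a whole is a -34.1 kcal/mol reaction energy at M06-2X/6-311+G(d,p)//B3LYP-D3(BJ)/def2-SVP in the gas phase, in electronic energy, between the separate, relaxed molecules of the two sides. From B3LYP-D3(BJ)/def2-SVP to M06-2X/6-311+G(d,p)//B3LYP-D3(BJ)/def2-SVP the barrier, counted from the separated molecules, rises by 2.9 kcal/mol; both barriers are in electronic energy in the gas phase.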